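In `O=[C:6]=[CH:8]Cl.COCC[CH:4]=[O:7]>>COCC[C@@H:4]1[C@H:8](Cl)[C:6](=O)[O:7]1`, C8-C4 forms and C6-O7 forms, while C8-C6 drops to a single bond and C4-O7 drops to a single bond. Nothing leaves in this change: every atom of the two starting molecules is found again in the one product, and no by-product is drawn.

The molecule `O=[C:6]=[CH:8]Cl` is chloroketene. Its middle carbon, C6, carries a doubly bound oxygen and is doubly bound to C8 as well. Its end carbon, C8, carries one chlorine and one hydrogen.

The other molecule, `COCC[CH:4]=[O:7]`, is an aldehyde. Its formyl carbon, C4, is doubly bound to O7 and carries one hydrogen and a chain of two methylene groups. That chain ends in a methoxy group, whose oxygen stands on the methylene carbon that is not attached to C4.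

The product `COCC[C@H:4]1[O:7][C:6](=O)[C@H:8]1Cl` has a four-membered ring. The ring runs from C4 to C8, on to C6, on to O7 and back to C4. C6 keeps its doubly bound oxygen, which stands outside the ring, and C6 is now the carbonyl carbon of a cyclic ester, with O7 as the ring oxygen. C8 keeps its chlorine and its hydrogen and stands between C4 and C6. C4 keeps its hydrogen and the whole methoxy-bearing chain and stands between C8 and O7. The chlorine and the chain therefore sit on neighbouring ring carbons. Both C4 and C8 are stereocentres in the product as drawn.

For this reaction's class there is a card, counted over 31 reactions that we computed ourselves; as drawn, each is a [2+2] cycloaddition of a ketene with a carbonyl compound to a beta-lactone, and each has a path that joins its two ends; all of them pair ketene or a monosubstituted ketene with an aliphatic aldehyde, come from parent structures in which the group on the ketene's end carbon and the group on the methylene carbon beside the formyl group are varied, pair no halogen on the ketene's end carbon with a group bound through O, N, S or Se on that methylene carbon, and have 8 to 11 non-hydrogen atoms in all; the card was counted without this reaction, of which the same holds. Energies are electronic energies at ωB97M-V/def2-TZVP//B3LYP-D3(BJ)/def2-SVP in the gas phase; a barrier counts from the separated molecules. Eight of ten barriers of the card lie between 12.6 kcal/mol and 24.3 kcal/mol; the median, 19.4 kcal/mol, is the estimate for this reaction. How far such an estimate carries, the members show: left out in turn and given the median of the others, they are missed by 3.7 kcal/mol on the mean; for 26% of them the estimate lies within two kcal/mol. Computed for this reaction itself, the barrier is 23.4 kcal/mol. Against the card's middle eight tenths this barrier lies inside the span. The estimate is 4.0 kcal/mol too low; this miss is about as large as the card's mean error, 3.7 kcal/mol. At the saddle point, C8-C4: between 2.23 Å and 2.48 Å in eight of ten of the card's reactions, 2.36 Å in their median, which is the estimate, 2.52 Å in the calculation, 0.16 Å apart; C6-O7: between 1.58 Å and 1.90 Å in eight of ten of the card's reactions, 1.76 Å in their median, which is the estimate, 1.55 Å in the calculation, 0.21 Å apart. C8-C4 is the longer of the two forming bonds in the card's estimate and in the calculation alike. Judged by how far the bond changes have come, the transition state is central.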